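`[Pd+:2]([c:4]1oc(/C=C2/C(c3c(C2)cccc3)=O)cc1)(<-[OH:6][B-:1]1(OCCO1)[c:5]1ccc(F)cc1)<-[P:3](C1CCCCC1)(C1CCCCC1)C1CCCCC1`

One aryl group, the furan ring, is bound to Pd2 through C4, and the other, the fluorophenyl ring, is bound to B1 through C5: `[Pd+:2]([c:4]1oc(/C=C2/C(c3c(C2)cccc3)=O)cc1)(<-[OH:6][B-:1]1(OCCO1)[c:5]1ccc(F)cc1)<-[P:3](C1CCCCC1)(C1CCCCC1)C1CCCCC1>>[Pd:2]([c:5]1ccc(F)cc1)(<-[OH:6][B:1]1OCCO1)(<-[P:3](C1CCCCC1)(C1CCCCC1)C1CCCCC1)[c:4]1oc(cc1)/C=C1/C(c2ccccc2C1)=O`. What happens here is a transmetalation from a bound boronate. The furan ring carries a tail on its far side, an alkene joined to a ketone in a ring fused to benzene. What sits on palladium? C4 and O6 are bound there, and P3 belongs to tricyclohexylphosphine. Boron carries O6, C5 and both oxygens of the glycol ring. C5 already touches Pd2 at the start, though the drawing shows no bond between the two. Behind both energies and geometries stands a neural network potential, OrbMol v2. The bond Pd2-C5 is completed, and C5-B1 is lost. This is one step of the cycle, from a complex taken as already formed.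

The forecaster saw only the drawing and took palladium for a cationic centre with four neighbours in a square, P3 opposite the incoming C5 and C4 opposite O6. The furyl carbon, a strong donor, was thought to weaken the link to O6, yet that link was judged to persist and to hold boron near through a small ring of Pd2, O6, B1 and C5. The contact present at the start suggested that much of the reorganisation had already been paid for, leaving mainly a slide of C5 from boron to palladium as B1 went from tetrahedral toward trigonal. The para fluorine was given little weight, and the neutralising of the charge pair inside the complex made the step look downhill. Against that stood the price of placing C5 opposite the phosphine and the resistance of the strained ring, which together pointed to a moderate barrier. The saddle point was pictured as early to central, with the forming bond almost finished and the breaking bond only partly stretched.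

What did the calculation find? The scale is gas-phase electronic energy, from the starting minimum. The path crosses a saddle point 11.7 kcal/mol above the start. The path began from a single starting conformer. The forecast of 10.0 kcal/mol for the barrier turned out 1.7 kcal/mol too low. Counted from the start, the final form is 1.0 kcal/mol lower, which leaves 12.7 kcal/mol for the reverse step. And the geometry? Pd2-C5 is 2.34 Å in the starting form, 2.14 Å at the top of the barrier and 2.04 Å in the final form. The forecast of 2.21 Å for the forming bond at the saddle point proved 0.07 Å too long. In the starting form C5-B1 is 1.64 Å, at the top of the barrier 2.00 Å. The forecast of 1.85 Å for the breaking bond at the transition state was 0.15 Å too short. How do the neighbours of palladium arrange themselves? At the top of the barrier the four atoms on Pd2 pair off, C5 across from P3 and O6 across from C4, and at the top of the barrier the angle P3-Pd2-C5 is 180°, in the final form 176°. Pd2-O6 is 2.12 Å in the starting form and 2.15 Å at the top of the barrier, and Pd2-C4 measures 1.96 Å at the top of the barrier, against 1.96 Å in the starting form and 1.95 Å in the final form. In the starting form the angle C4-Pd2-C5 is 108°, at the top of the barrier 93°, in the final form 86°. The potential was fitted to ωB97M-V/def2-TZVPD.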